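`CCC(=O)[C@@:3]1(CC)[CH2:6][C:4](=O)[O:5]1>>CCC(=O)[C:3](CC)=[O:5].O=[C:4]=[CH2:6]`

`CC[C@@:3]1(c2ccccc2OC)[CH2:6][C:4](=O)[O:5]1>>CC[C:3](c1ccccc1OC)=[O:5].O=[C:4]=[CH2:6]`

The pair shown is made of two reactions of a single class: from left to right as drawn, a [2+2] cycloreversion of a beta-lactone to a ketene and a carbonyl compound each time.

One group separates the two structures: the group on C3 is a propanoyl group in the propanoyl member and a 2-methoxyphenyl group in the 2-methoxyphenyl member. On the left-hand side of each reaction stands a single molecule, the beta-lactone, whose four-membered ring runs from C3 through C6, C4 and O5 back to C3. On the right-hand side stand two molecules: the ketene, which holds C4 and C6, and a carbonyl compound, which holds C3 and O5. Two ring bonds are gone on the right-hand side: C6-C3 breaks and O5-C4 breaks. The other two ring bonds appear as double bonds there: C6-C4 rises to a double bond in the ketene, and C3-O5 rises to a double bond in the carbonyl compound. The changed group sits directly on C3 on both sides, and C3 is an atom whose bonds change. On the left-hand side, it is a substituent on the ring; on the right-hand side, it is a substituent on the carbonyl carbon. In the propanoyl member, the carbonyl carbon of the group is bonded to C3, so the carbonyl compound on the right-hand side has two neighbouring carbonyl groups. In the 2-methoxyphenyl member, a benzene ring carbon is bonded to C3, and the methoxy group stands on the adjacent ring carbon. The ketene carries no part of the changed group.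

Both reaction energies are defined alike: the difference between the separate, relaxed molecules of the two sides, with the left-hand side subtracted; the reaction energies compared come from the single level B3LYP-D3(BJ)/def2-SVP, for the gas phase; lower means further towards the negative; at 1.0 kcal/mol or less apart, two reaction energies are too close to call; reactants and products keep the structures optimised at B3LYP-D3(BJ)/def2-SVP, where their harmonic frequencies are computed as well; the zero-point-corrected energy of a molecule is its electronic energy together with what its harmonic vibrations hold at absolute zero.

The reaction energies in electronic energy are 29.8 kcal/mol (the propanoyl member) and 28.5 kcal/mol (the 2-methoxyphenyl member): the 2-methoxyphenyl member is lower in reaction energy by 1.3 kcal/mol.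

The propanoyl member has a reaction energy of 24.5 kcal/mol in the zero-point-corrected energy, the 2-methoxyphenyl member one of 23.6 kcal/mol; the two differ by 0.9 kcal/mol: too close to call.

The 2-methoxyphenyl member's reaction energy less the propanoyl member's equals the energy of an exchange on paper, in which the 2-methoxyphenyl member's reaction runs forwards and the propanoyl member's backwards.

On going from electronic energy to the zero-point-corrected energy the reaction energy of the propanoyl member shifts by -5.3 kcal/mol, the one of the 2-methoxyphenyl member by -4.9 kcal/mol; the difference between the two changes by 0.4 kcal/mol, from -1.3 kcal/mol to -0.9 kcal/mol.

For this class the count runs over 170 pairs, which draw on 138 reactions: this change of the kind of energy shifts a reaction energy by 5.2 kcal/mol and the difference within a pair by 0.3 kcal/mol, median sizes; in eight pairs out of ten the difference changes by at most 0.6 kcal/mol; 136 pairs can be ranked in electronic energy, and in the zero-point-corrected energy the ranking is unchanged in 128, reversed in none and lost, as too close, in 8; that count includes this pair.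

For one more pair from the class, no correction is applied: the difference in electronic energy is taken over in the zero-point-corrected energy, and eight times out of ten that misses by 0.6 kcal/mol or less; in 128 of the 136 ranked pairs the lower member stays the same; the 0.3 kcal/mol of a difference compares with 5.2 kcal/mol for a reaction energy on its own: at least double; what is measured is the change of the kind of energy, not the error of the harmonic treatment.

This pair: a change of 0.4 kcal/mol in the difference, within the 0.6 kcal/mol that covers eight pairs in ten; and a ranking is possible in electronic energy (the 2-methoxyphenyl member lower) but not in the zero-point-corrected energy.

How often such an estimate holds was counted on some computed cases of the class; for further cases it may hold less often.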